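Bonds to make and break in `CC(=O)OCc1cc[c:2](-[c:6]2[n:3][o:7][c:9](=O)[o:1]2)cc1>>CC(=O)OCc1cc[c:2]([N:3]=[C:6]=[O:1])cc1.O=[C:9]=[O:7]`: C2-N3 forms, and C2-C6, N3-O7 and C9-O1 break. As drawn, from left to right, this step is a loss of carbon dioxide from a dioxazolone to an isocyanate (the Lossen type). Reading the drawing: the reactant carries a five-membered ring with two carbons, two oxygens and one nitrogen, and the ring carbon between the two oxygens also bears a carbonyl oxygen. The aryl carbon C2 is bonded to C6 on the left of the arrow and to N3 on the right. C6 keeps N3 and O1 as neighbours and becomes the centre of the isocyanate, while C9 and O7 leave with the carbonyl oxygen as carbon dioxide. C6-O1 rises to a double bond in the isocyanate. O7-C9 rises to a double bond in the carbon dioxide. The acetate ester on the benzene ring takes part in none of these bonds.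

Two things are open. How high does the saddle point of this step lie above the reactant? And how far apart do the barrier and the reaction energy come out from one level to another?

The saddle point and the minima on both sides were optimised at B3LYP-D3(BJ)/def2-SVP, and every other level here is a single point on those geometries. Unless something else is named, an energy here is an electronic energy at B3LYP-D3(BJ)/def2-SVP in the gas phase, and a barrier is counted from the reactant at its lowest located minimum. For this step the calculation gives a barrier in electronic energy above the reactant at its lowest located minimum at B3LYP-D3(BJ)/def2-SVP in the gas phase that comes to 42.3 kcal/mol. Next comes a reaction energy in electronic energy between the separate, relaxed molecules of the two sides at B3LYP-D3(BJ)/def2-SVP in the gas phase that comes to -41.2 kcal/mol.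

Now one basis set after another, starting with B3LYP-D3(BJ)/6-31G(d). This single point yields a barrier in electronic energy above the reactant at its lowest located minimum at B3LYP-D3(BJ)/6-31G(d)//B3LYP-D3(BJ)/def2-SVP in the gas phase that comes to 41.2 kcal/mol. For the whole change it has a reaction energy in electronic energy between the separate, relaxed molecules of the two sides at B3LYP-D3(BJ)/6-31G(d)//B3LYP-D3(BJ)/def2-SVP in the gas phase that comes to -36.0 kcal/mol. Going from B3LYP-D3(BJ)/def2-SVP to B3LYP-D3(BJ)/6-31G(d)//B3LYP-D3(BJ)/def2-SVP, in electronic energy in the gas phase, lowers the barrier, counted from the reactant at its lowest located minimum, by 1.1 kcal/mol.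

The next basis set brings in B3LYP-D3(BJ)/def2-TZVP. Here the step has a barrier in electronic energy above the reactant at its lowest located minimum at B3LYP-D3(BJ)/def2-TZVP//B3LYP-D3(BJ)/def2-SVP in the gas phase that comes to 37.9 kcal/mol. Beside it stands a reaction energy in electronic energy between the separate, relaxed molecules of the two sides at B3LYP-D3(BJ)/def2-TZVP//B3LYP-D3(BJ)/def2-SVP in the gas phase that comes to -45.0 kcal/mol. Going from B3LYP-D3(BJ)/def2-SVP to B3LYP-D3(BJ)/def2-TZVP//B3LYP-D3(BJ)/def2-SVP, in electronic energy in the gas phase, lowers the barrier, counted from the reactant at its lowest located minimum, by 4.4 kcal/mol.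

Then the other functionals, one at a time, beginning with ωB97M-V/def2-TZVP. The computed step now shows a barrier in electronic energy above the reactant at its lowest located minimum at ωB97M-V/def2-TZVP//B3LYP-D3(BJ)/def2-SVP in the gas phase that comes to 45.2 kcal/mol. With it goes a reaction energy in electronic energy between the separate, relaxed molecules of the two sides at ωB97M-V/def2-TZVP//B3LYP-D3(BJ)/def2-SVP in the gas phase that comes to -38.1 kcal/mol. Going from B3LYP-D3(BJ)/def2-SVP to ωB97M-V/def2-TZVP//B3LYP-D3(BJ)/def2-SVP, in electronic energy in the gas phase, raises the barrier, counted from the reactant at its lowest located minimum, by 2.9 kcal/mol.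

That leaves ωB97X-D/def2-TZVP. This single point has a barrier in electronic energy above the reactant at its lowest located minimum at ωB97X-D/def2-TZVP//B3LYP-D3(BJ)/def2-SVP in the gas phase that comes to 46.0 kcal/mol. For the two sides there is a reaction energy in electronic energy between the separate, relaxed molecules of the two sides at ωB97X-D/def2-TZVP//B3LYP-D3(BJ)/def2-SVP in the gas phase that comes to -42.6 kcal/mol. Going from B3LYP-D3(BJ)/def2-SVP to ωB97X-D/def2-TZVP//B3LYP-D3(BJ)/def2-SVP, in electronic energy in the gas phase, raises the barrier, counted from the reactant at its lowest located minimum, by 3.7 kcal/mol.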